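The reactant `CC(C)(C)NNO` is a hydrazine with a tert-butyl group on one nitrogen and a hydroxyl group on the other, and the step as drawn is `C[C:1](C)([NH:8][NH:2]O)[CH3:3]>>C[C-:1](C)/[NH+:8]=[N:2]\O.[CH4:3]`. The steps of one class all share one pattern of changing bonds between the same elements; in this step a carbon-hydrogen bond forms, a carbon-carbon bond breaks, a hydrogen-nitrogen bond breaks and a nitrogen-nitrogen single bond becomes a double bond; the members are steps that start from one molecule, taken from a public data set and computed anew. Of a structure only the changing bonds, and which of them have an atom in common, decide on membership; 10 non-hydrogen atoms is the largest member's size. In the labelled reactant, C1 is the quaternary carbon of the tert-butyl group: it carries two unlabelled methyl groups, the methyl carbon C3 and N8. N8 carries one hydrogen and is joined to N2, which carries the hydroxyl group and H2. The reactant bears no formal charge. The path through the drawn bonds from C3 to H2 runs over C1, N8 and N2. One molecule enters the step and two molecules come out of it. C1-C3 breaks, and the methyl group on C3 is lost from the tert-butyl carbon. N2-H2 breaks at the far end of that path. C3-H2 forms as a new bond between the methyl carbon and the hydrogen from N2, and this gives methane, `C`. New in the other product, `C[C-:1](C)/[NH+:8]=[N:2]\O`, is the double bond between the two nitrogens. There C1 bears two methyl groups, N8 and a formal negative charge; N8 bears a formal positive charge; N2 bears no hydrogen. Both barriers count from the minimum at the reactant end of the path, at B3LYP-D3(BJ)/def2-SVP in the gas phase, with geometries and harmonic frequencies of that level; in this class one molecule passes through the saddle point. To the electronic barrier is added the change in zero-point energy, the energy that a molecule's vibrations keep even at absolute zero. This step's barrier is 66.6 kcal/mol in electronic energy and 61.1 kcal/mol with zero-point energy: a correction of -5.5 kcal/mol. 51 steps of the class are counted: their median correction is -5.3 kcal/mol, and four of five run from -6.0 kcal/mol to -4.7 kcal/mol; this step's correction lies inside that range. Taking 5.3 kcal/mol off the electronic barrier of each of these steps gave the one with zero-point energy to within 0.7 kcal/mol in at least four cases in five: the margin to keep. Here: 66.6 kcal/mol less 5.3 kcal/mol leaves 61.3 kcal/mol, against 61.1 kcal/mol computed: 0.2 kcal/mol apart, inside the margin. With the geometries unchanged, a better level, ωB97M-V/def2-TZVP, gives this step an electronic barrier of 73.9 kcal/mol.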